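Question: along the path of the reaction `C[C:9]1=[C:4](C)[C@@H:2](C(F)(F)F)[C:7]1=O>>C[C:9](/[C:4](C)=[CH:2]/C(F)(F)F)=[C:7]=O`, which bonds change, where does the transition state lie, and how high is the barrier?

Answer. C7-C2 breaks, and it is the one bond lost outright. C7-C9 rises to a double bond, C4-C2 rises to a double bond, and C9-C4 drops to a single bond. No bond forms between atoms that are unbonded on the left.

The left-hand structure holds a four-membered carbon ring. Its atoms, going round the ring, are C9, C4, C2 and C7. C9 and C4 each carry a methyl group and are joined by the double bond of the ring. C2 carries a hydrogen and the trifluoromethyl group. C7 carries the oxygen as a carbonyl group. On the right the ring is gone: C7 stands between C9 and the oxygen, with a double bond to each. C9 keeps its methyl group and is singly bonded to C4, and C4 is doubly bonded to C2, which still carries the trifluoromethyl group and its hydrogen.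

As drawn, from left to right, this step is an electrocyclic ring opening of a cyclobutenone to a vinylketene.

For the energies here, the level is B3LYP-D3(BJ)/def2-SVP in the gas phase and the energies are given in electronic energy, unless something else is named; a barrier is counted from the minimum at the reactant end of the path. For the bonds, bond orders are Wiberg bond orders in the IAO basis.

The bond to look at is C7-C2, the one that breaks. In the calculation, at 1% of the stretch of the path in which the bonds change the electronic energy at B3LYP-D3(BJ)/def2-SVP in the gas phase is 10.4 kcal/mol above the minimum at the reactant end of the path, with C7-C2 at 1.65 Å (bond order 0.84).

Do C7-C2, C7-C9, C4-C2 and C9-C4 change in one stage or in several? Along the path the bonds change in one stage. How far along the stretch must the path go for C7-C2 to stand midway between its two ends? C7-C2 is half changed at 58% of the stretch of the path in which the bonds change. With C7-C2 still in view, where does the transition state lie? The transition state lies at 65% of that stretch. Judged by how far the bond changes have come, the transition state is late.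

At that saddle point, C7-C2 again is the bond to read, with its length and its bond order. As computed, at 65% of the stretch of the path in which the bonds change the electronic energy at B3LYP-D3(BJ)/def2-SVP in the gas phase is 26.3 kcal/mol above the minimum at the reactant end of the path, with C7-C2 at 2.16 Å (bond order 0.37). At 65% of that stretch the path is not yet at its end: the energy there lies 19.1 kcal/mol above the minimum at the product end of the path. The step has a reaction energy in electronic energy between the minima at the two ends of the path at B3LYP-D3(BJ)/def2-SVP in the gas phase that comes to 7.2 kcal/mol.

How high is the barrier of this step? The calculation gives a 26.3 kcal/mol barrier in electronic energy above the minimum at the reactant end of the path at B3LYP-D3(BJ)/def2-SVP in the gas phase. A further calculation gives a 29.0 kcal/mol barrier in electronic energy above the minimum at the reactant end of the path at ωB97M-V/def2-TZVP//B3LYP-D3(BJ)/def2-SVP in the gas phase.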